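The tert-butyl member is `FC(F)[CH2:4][OH:8].CC(C)(C)/[CH:5]=[N:9]/C>>FC(F)[CH:4]=[O:8].CC(C)(C)[CH2:5][NH:9]C`, and the 3-cyanophenyl member is `FC(F)[CH2:4][OH:8].C/[N:9]=[CH:5]/c1cccc(C#N)c1>>FC(F)[CH:4]=[O:8].C[NH:9][CH2:5]c1cccc(C#N)c1`.

As drawn, from left to right, either reaction is an uncatalysed transfer of two hydrogens from an alcohol to an imine.

The single change between the two structures is the group on C5: a tert-butyl group in the tert-butyl member, a 3-cyanophenyl group in the 3-cyanophenyl member. That group sits directly on a reacting atom, as C5 gains a bond in the reaction. In the tert-butyl group, a central carbon bonded to C5 carries three methyl groups. In the 3-cyanophenyl group, a six-membered carbon ring is bonded to C5 through one ring carbon, and the cyano group stands on the ring carbon next but one to it, further off from the reacting atoms.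

All else is common to the two members. The alcohol is the same molecule in each: C4 carries O8, two hydrogens, one of them H4, and a difluoromethyl group, and O8 carries H8. The imine has a double bond between C5 and N9, one hydrogen on C5 and a methyl group on N9. Two bonds form, H4-C5 and H8-N9, and two break, H4-C4 and O8-H8. C4-O8 rises to a double bond, and C5-N9 drops to a single bond. The products are an aldehyde, with the difluoromethyl group on C4, and a secondary amine, in which N9 carries the former H8 and its methyl group and C5 bears the former H4 and the varied group.

Gaps of 1.0 kcal/mol or less are left uncalled; each structure is the one optimised in the gas phase, with the solvent model added by a single-point calculation; the two barriers have the same kind of zero: the separated molecules; every barrier below is an electronic energy at B3LYP-D3(BJ)/def2-SVP.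

In the gas phase, the tert-butyl member has a barrier of 16.4 kcal/mol and the 3-cyanophenyl member one of 19.2 kcal/mol: the tert-butyl member has the lower barrier, by 2.8 kcal/mol.

For the tert-butyl member the barrier in a conductor-like polarizable continuum model of acetonitrile is 17.3 kcal/mol, for the 3-cyanophenyl member it is 19.7 kcal/mol, a gap of 2.4 kcal/mol with the tert-butyl member as the lower.

With the change of medium the tert-butyl member's barrier moves by +0.9 kcal/mol and the 3-cyanophenyl member's by +0.5 kcal/mol; with its sign, as the 3-cyanophenyl member's barrier less the tert-butyl member's, the gap reads +2.8 kcal/mol and then +2.4 kcal/mol: a move of 0.4 kcal/mol.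

For the 192 pairs counted in this class, which 189 reactions make up, barriers move by 1.3 kcal/mol in the median, gaps by 0.3 kcal/mol, each taken without its sign; in eight of ten pairs the gap moves by 0.7 kcal/mol at most; of the 103 pairs whose gap is called in the gas phase, the order in the conductor-like model of acetonitrile is the same in 79, the reverse in none and too close to call in 24; this pair is among those counted.

If a further pair of this class is in question, the estimate of the gap in the conductor-like model of acetonitrile is the gap in the gas phase, to within 0.7 kcal/mol in eight cases of ten; a barrier by itself moves by 1.3 kcal/mol in the median, at least twice as far as a gap (0.3 kcal/mol); these numbers are on the change of medium alone, not on how true the continuum model is.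

Worked on this pair: a move of 0.4 kcal/mol, within the allowance of 0.7 kcal/mol; the tert-butyl member has the lower barrier in the gas phase and in the conductor-like model of acetonitrile alike: the order holds.

How often such an estimate holds was counted on some computed cases of the class; for further cases it may hold less often.

Outside that comparison, on the same geometries, the more reliable ωB97M-V/def2-TZVP gives gas-phase barriers of 27.8 kcal/mol for the tert-butyl member and 30.4 kcal/mol for the 3-cyanophenyl member.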